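Student: What happens in this step, `N#CC[C:2]1=[CH:8][C:5](=O)[C@@H:3]1F>>N#CC/[C:2]([CH:8]=[C:5]=O)=[CH:3]\F`, and how high is its barrier?

Tutor: Begin with the four-membered ring of the reactant and what sits on it. C3 carries a fluorine atom and a hydrogen, and it is bonded to the carbonyl carbon C5 on one side and to C2 on the other. C2 carries a methylene group bearing the cyano group, and it stands in a ring double bond to C8, which carries a hydrogen. The step drawn here, read from left to right, is an electrocyclic ring opening of a cyclobutenone to a vinylketene. The one bond that breaks is C5-C3, and the ring opens there. C5-C8 rises to a double bond, and C5 now bears double bonds to C8 and to its oxygen. C8-C2 drops to a single bond. C2-C3 rises to a double bond, and the fluorine now stands on an alkene carbon.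

Measured from the reactant at its lowest located minimum, the two barriers share one level, B3LYP-D3(BJ)/def2-SVP in the gas phase, which also gave geometries and harmonic frequencies; in this class one molecule passes through the saddle point. To the electronic barrier is added the change in zero-point energy, the energy that a molecule's vibrations keep even at absolute zero. The electronic barrier of this step, 21.7 kcal/mol, becomes 20.0 kcal/mol with zero-point energy: the correction amounts to -1.7 kcal/mol. The class is counted over 649 steps: their median correction is -1.7 kcal/mol, and four in five of them fall between -1.9 kcal/mol and -1.5 kcal/mol; the step told here lies inside that range. For a further step of the class: its electronic barrier less 1.7 kcal/mol, margin 0.2 kcal/mol: enough in at least four of five counted steps. Here: 20.0 kcal/mol with the median correction, 20.0 kcal/mol by the calculation: 0.0 kcal/mol apart, inside the margin.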